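Read as drawn, `C[c:10]1[n:5][n:2][cH:4][n:3][n:11]1.c1ccc([C:8]#[CH:9])nc1>>C[C@:10]12[N:5]=[N:2][C@H:4]([N:3]=[N:11]1)[CH:9]=[C:8]2c1ccccn1` places a methyl group on C10 of the six-membered ring and a pyridine ring on C8 of the alkyne, while C4 and C9 each bear one hydrogen. As drawn, from left to right, this step is a Diels-Alder reaction of an azine with an alkyne. The azine `C[c:10]1[n:5][n:2][cH:4][n:3][n:11]1` is a ring of four nitrogen atoms and two carbon atoms, in the sequence C10, N5, N2, C4, N3, N11. Its two carbon atoms stand opposite each other in the ring: N5 and N11 flank C10, and N2 and N3 flank C4. The nitrogen atoms form two adjacent pairs, N5 beside N2 and N3 beside N11. The alkyne `[CH:9]#[C:8]c1ccccn1` has C8 joined to the pyridine ring at the carbon next to the ring nitrogen, and C8 is triply bonded to the terminal carbon C9. Two bonds form, C10-C8 and C4-C9, each joining an alkyne carbon to a ring carbon of the azine. The pyridine-bearing C8 meets the methyl-bearing C10, and the two hydrogen-bearing carbons C9 and C4 meet each other. Within the azine, C10-N5, C10-N11, N2-C4 and N3-C4 each drop to a single bond, while N5-N2 and N11-N3 each rise to a double bond. The triple bond C8-C9 drops to a double bond. The product `C[C@:10]12[N:11]=[N:3][C@H:4]([CH:9]=[C:8]1c1ccccn1)[N:2]=[N:5]2` is bicyclic: C10 and C4 are its bridgeheads, joined by three two-atom bridges, and each of them now bears four single bonds. The two barriers told here count from the separated molecules; in this class two molecules meet at the saddle point; all at B3LYP-D3(BJ)/def2-SVP, geometries and harmonic frequencies too, as ideal gases at 298.15 K and 1 atm each. Zero-point energy, thermal enthalpy and entropy all change on the way up; the first two changes, and minus the temperature times the third, make the electronic barrier a free energy of activation. This step shows 12.5 kcal/mol as electronic barrier and 28.2 kcal/mol in free energy, hence a correction of +15.7 kcal/mol. At the saddle point the two partners travel and tumble as one body; the free motion that is lost shows in the entropy term, +15.4 kcal/mol by itself. 182 of this class's steps give a median correction of +14.5 kcal/mol; their middle four fifths span +12.5 kcal/mol to +16.4 kcal/mol; the step told here lies inside that range. Adding 14.5 kcal/mol to the electronic barrier of each of these steps gave the one in free energy to within 2.0 kcal/mol in at least four cases in five: the margin to keep. 12.5 kcal/mol plus 14.5 kcal/mol makes 27.0 kcal/mol; computed: 28.2 kcal/mol; the gap, 1.2 kcal/mol, lies inside the margin.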